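What is the barrier of the step drawn here at each of two levels of theory, where does the step stand within its class, and what should be allowed for on a next step of that class? In `CC(C)(C[CH2:4]C)[CH:2]=[O:5]>>CC1(C)C[CH:4](C)[CH:2]1[OH:5]`, the carbonyl carbon C2 bears one hydrogen, the doubly bonded oxygen O5 and a quaternary carbon with two methyl groups, while C4 bears H4, a second hydrogen, a methyl group and a methylene group. What is called its class here: steps of two public data sets, computed anew, whose bonds form, break and change in order between the same elements and in the same pattern as this one's.

The reactant is a pentanal with two methyl groups on the carbon next to the carbonyl carbon. Counting along the chain from C2, there come the quaternary carbon, the methylene carbon, C4 and the terminal methyl group. C2 and C4 are therefore separated by two carbon atoms and share no bond in the reactant. O5 is the one heteroatom in the molecule, and every atom is drawn without a formal charge. One molecule stands on each side of the arrow, and the two sides are isomers.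

Four bonds change in this one step. C4-C2 forms, joining the two carbons across the chain. C4-H4 breaks, and O5-H4 forms, which places H4 on the oxygen. C2-O5 drops to a single bond. At the saddle point the reacting atoms C4, H4, O5 and C2 form a ring of four atoms.

The product is a cyclobutanol. Its new four-membered carbon ring contains the C4-C2 bond, C2 now bears a hydroxyl group made up of O5 and the former H4, and C4 keeps its methyl group and one hydrogen.

On geometries from B3LYP-D3(BJ)/def2-SVP throughout: electronic energies in the gas phase, with barriers from the minimum at the reactant end of the path. At B3LYP/def2-SVP this step's barrier is 86.0 kcal/mol, at B3LYP-D3(BJ)/def2-SVP 86.3 kcal/mol: a move by +0.3 kcal/mol. The class's own record, 95 steps computed alike: a median move of -0.5 kcal/mol, eight of ten from -1.4 kcal/mol to 0.0 kcal/mol: this step lies over the upper end of that span. The class's median move, -0.5 kcal/mol, is small: what counts on a next step of this class computed alike is the allowance: the barrier at B3LYP/def2-SVP with the median added came within 0.9 kcal/mol of the barrier at B3LYP-D3(BJ)/def2-SVP in eight of ten or more of these steps. For this step the sum is 85.5 kcal/mol and the barrier at B3LYP-D3(BJ)/def2-SVP 86.3 kcal/mol: 0.8 kcal/mol apart, within the allowance; the allowance is the longer of the span's two sides, so a step beyond the span's nearer end can still lie within the allowance; with nothing added the two barriers lie 0.3 kcal/mol apart; this step is itself among the 95 steps counted.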